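Start from what is drawn: `C[C@H:7]1[CH2:8][C:3](C2CCC2)=[N:4]1>>C/[CH:7]=[N:4]/[C:3](C1CCC1)=[CH2:8]`. On the left stands a ring of four atoms: C7, C8, C3 and N4. C7 carries a methyl group and a hydrogen, C8 is a methylene group, and C3 carries a cyclobutyl group and is double-bonded to N4. On the right the ring of those four atoms is open, the methyl group stays on C7, the cyclobutyl group stays on C3, and C8 is a methylene end. As drawn, from left to right, this step is a four-electron ring opening of a 1-azetine. Reading across the two sides, C8-C7 breaks. C8-C3 rises to a double bond, N4-C7 rises to a double bond, and C3-N4 drops to a single bond.

None of that says what the step costs. Three things have to be known. How high is the barrier? Where does the product lie relative to the reactant? How far do those numbers differ from level to level? The saddle point and the minima on both sides were optimised at B3LYP-D3(BJ)/def2-SVP, so the questions begin there. Barriers are counted from the reactant at its lowest located minimum; unless something else is named they are given in electronic energy, in the gas phase, at B3LYP-D3(BJ)/def2-SVP. From there the calculation gives a 32.6 kcal/mol barrier in electronic energy above the reactant at its lowest located minimum at B3LYP-D3(BJ)/def2-SVP in the gas phase. The product's place is given by a reaction energy in electronic energy between the separate, relaxed molecules of the two sides at B3LYP-D3(BJ)/def2-SVP in the gas phase that comes to -6.5 kcal/mol.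

A sceptic stops here: those two numbers belong to one level.

The first of the other levels brings a 35.3 kcal/mol barrier in electronic energy above the reactant at its lowest located minimum at M06-2X/6-311+G(d,p)//B3LYP-D3(BJ)/def2-SVP in the gas phase. For the two sides it brings a reaction energy in electronic energy between the separate, relaxed molecules of the two sides at M06-2X/6-311+G(d,p)//B3LYP-D3(BJ)/def2-SVP in the gas phase that comes to -3.4 kcal/mol. What is the shift against the level of the optimisation? Going from B3LYP-D3(BJ)/def2-SVP to M06-2X/6-311+G(d,p)//B3LYP-D3(BJ)/def2-SVP, in electronic energy in the gas phase, raises the barrier, counted from the reactant at its lowest located minimum, by 2.7 kcal/mol.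

Keep that functional and exchange the basis set: what then? The calculation now delivers a 35.1 kcal/mol barrier in electronic energy above the reactant at its lowest located minimum at M06-2X/def2-TZVP//B3LYP-D3(BJ)/def2-SVP in the gas phase. Beside it stands a reaction energy in electronic energy between the separate, relaxed molecules of the two sides at M06-2X/def2-TZVP//B3LYP-D3(BJ)/def2-SVP in the gas phase that comes to -4.2 kcal/mol. For the shift, going from B3LYP-D3(BJ)/def2-SVP to M06-2X/def2-TZVP//B3LYP-D3(BJ)/def2-SVP, in electronic energy in the gas phase, raises the barrier, counted from the reactant at its lowest located minimum, by 2.5 kcal/mol.

Now take another functional on that second basis set: what does it give? Next comes a 35.4 kcal/mol barrier in electronic energy above the reactant at its lowest located minimum at ωB97M-V/def2-TZVP//B3LYP-D3(BJ)/def2-SVP in the gas phase. With it stands a reaction energy in electronic energy between the separate, relaxed molecules of the two sides at ωB97M-V/def2-TZVP//B3LYP-D3(BJ)/def2-SVP in the gas phase that comes to -2.4 kcal/mol. Here going from B3LYP-D3(BJ)/def2-SVP to ωB97M-V/def2-TZVP//B3LYP-D3(BJ)/def2-SVP, in electronic energy in the gas phase, raises the barrier, counted from the reactant at its lowest located minimum, by 2.8 kcal/mol.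

One level remains, a further functional on the first basis set again. What does it say of the step? The computed answer is a 36.7 kcal/mol barrier in electronic energy above the reactant at its lowest located minimum at ωB97X-D/6-311+G(d,p)//B3LYP-D3(BJ)/def2-SVP in the gas phase. For the two sides it has a reaction energy in electronic energy between the separate, relaxed molecules of the two sides at ωB97X-D/6-311+G(d,p)//B3LYP-D3(BJ)/def2-SVP in the gas phase that comes to -1.3 kcal/mol. And the shift? Going from B3LYP-D3(BJ)/def2-SVP to ωB97X-D/6-311+G(d,p)//B3LYP-D3(BJ)/def2-SVP, in electronic energy in the gas phase, raises the barrier, counted from the reactant at its lowest located minimum, by 4.1 kcal/mol.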